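The forecaster could see the structures, the bonds that change, the level, the medium and what was asked. It could see no energy, no length and no charge from the calculation. The reaction as drawn is `C=C[N:9]=[N+:7]=[N-:8].COC(=O)C[C:6]#[CH:1]>>C=C[n:9]1[n:7][n:8][c:6](CC(=O)OC)[cH:1]1`.

As drawn, from left to right, this step is a 1,3-dipolar cycloaddition of an azide to an alkyne.

Partner A is `C=C[N:9]=[N+:7]=[N-:8]`, which bears N7, N8 and N9, and partner B is `[CH:1]#[C:6]CC(=O)OC`, which bears C1 and C6.

What can be read off the drawing? N7 is the central nitrogen, bonded to both N8 and N9. N8 is the terminal nitrogen, and N9 bears the vinyl group. C1 and C6 share the triple bond: C1 carries the hydrogen, and C6 carries the methylene that leads to the ester group. Two bonds form, N9-C1 and N8-C6. Read round the new ring, the atoms run N9, N7, N8, C6, C1. The product carries a five-membered ring, with the vinyl group and the ester side chain as its two substituents.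

How long should the two forming bonds be at the transition state? The forecaster reasoned that an ester group behind a methylene would polarize the triple bond very little. The two distances should then be close to each other. C1 should engage a little more closely as the less substituted end, and the forecaster thought that the vinyl group on N9 would offset this. It expected N9-C1 to be a little shorter than N8-C6.

How high should the climb be? The forecaster reasoned that the alkyne must bend and the azide must leave its linear arrangement before bonding takes hold, and it thought that this work would weigh on the barrier above the complex.

Where on the path should the transition state lie? The forecaster concluded that the distortion needed would make it central.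

Now the calculation, beginning with the lengths. The optimised saddle point has an N9-C1 distance of 2.21 Å at the transition state. The forecast of 2.15 Å for N9-C1 is 0.06 Å shorter than the calculated value and counts as a hit.

The second forming bond comes next, in the same structure, with an N8-C6 distance of 2.17 Å. The forecast of 2.25 Å for N8-C6 is 0.08 Å longer than the calculated value and counts as a hit.

How do the two compare? N9-C1 at the transition state, 2.21 Å, is longer than N8-C6, 2.17 Å. The finished ring has an N9-C1 distance of 1.37 Å at the product end of the path and an N8-C6 distance of 1.37 Å.

What does the climb cost, and where does that cost lie? Unless the sentence names something else, read every energy as electronic energy at ωB97M-V/def2-TZVP on geometries from B3LYP-D3(BJ)/def2-SVP in the gas phase and every barrier as measured from the complex of the two partners. Each partner has to change shape to reach the saddle point. The electronic distortion energy of partner A at B3LYP-D3(BJ)/def2-SVP in the gas phase, 18.5 kcal/mol, is larger than that of partner B, 7.7 kcal/mol. Set against these costs stands an electronic interaction energy of -11.9 kcal/mol between the two distorted partners at the transition state at B3LYP-D3(BJ)/def2-SVP in the gas phase.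

What does a surrounding continuum do? At B3LYP-D3(BJ)/def2-SVP, in electronic energy, the SMD (solvation model based on density) continuum model of acetonitrile in place of the gas phase raises the barrier, counted from the separated molecules, by 1.1 kcal/mol. For the second medium, at B3LYP-D3(BJ)/def2-SVP, in electronic energy, the SMD (solvation model based on density) continuum model of toluene in place of the gas phase moves the barrier, counted from the separated molecules, by 0.1 kcal/mol: the two values count as about the same.

How high is the barrier itself? Level after level on the same structures (the saddle point and the minima on both sides, from B3LYP-D3(BJ)/def2-SVP), the barrier in electronic energy above the complex of the two partners in the gas phase reads 20.7 kcal/mol at B3LYP-D3(BJ)/def2-SVP, 24.6 kcal/mol at M06-2X/6-31G(d), 21.2 kcal/mol at PBE0-D3(BJ)/def2-TZVP, 25.9 kcal/mol at ωB97X-D/def2-TZVP and 24.8 kcal/mol at ωB97M-V/def2-TZVP. The blind forecast of 25.5 kcal/mol for the barrier in electronic energy above the complex of the two partners at ωB97M-V/def2-TZVP//B3LYP-D3(BJ)/def2-SVP in the gas phase lies 0.7 kcal/mol over the calculated value and counts as a hit.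

Where does the path end? It closes with a reaction energy of -68.6 kcal/mol between the minima at the two ends of the path, in electronic energy at ωB97M-V/def2-TZVP//B3LYP-D3(BJ)/def2-SVP in the gas phase.

One question remains: how far have the bonds come at the saddle point? The charges are IAO charges and the bond orders are of Wiberg's kind, in the IAO basis, at B3LYP-D3(BJ)/def2-SVP. The forming bonds appear as N9-C1 with a bond order of 0.27 at the transition state and N8-C6 with a bond order of 0.29. Inside the partners the calculation has N7-N8 with a bond order of 2.12 and C1-C6 with a bond order of 2.54.

Charge can be read on the same atoms. The calculation sets N9 with a charge of -0.25 e at the reactant end of the path beside N9 with a charge of -0.17 e at the transition state. On the alkyne side stands C1 with a charge of -0.23 e at the reactant end of the path beside C1 with a charge of -0.17 e at the transition state. Between the molecules, partner A has taken up 0.04 e of charge at the transition state.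

Along the path the bonds change in one stage. At the transition state, N8-C6 and N9-C1 are about equally far along. The two forming bonds have made 22% of their change in bond order on average at the transition state. The blind forecast that the transition state would be central does not hold: the transition state is early.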